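`CC[C:1](/[CH:7]=[N:3]/C[Si](C)(C)C)=[N+:4]=[N-:6]`

An ethyl group sits on the diazo carbon C1 of the reactant, a trimethylsilylmethyl group on the imine nitrogen N3, and one hydrogen on the imine carbon C7, which is bonded to C1: `CC[C:1](/[CH:7]=[N:3]/C[Si](C)(C)C)=[N+:4]=[N-:6]>>CC[c:1]1[cH:7][n:3](C[Si](C)(C)C)[n:6][n:4]1`. As drawn, from left to right, this step is a ring closure of an alpha-diazoimine to a 1,2,3-triazole. The left side is one open-chain molecule, in which the diazo group carries a formal positive charge on N4 and a formal negative charge on the terminal nitrogen N6. The right side is one neutral five-membered ring built from C1, C7, N3, N6 and N4, in which the three nitrogens stand in a row. The one new bond is N3-N6: it joins the imine nitrogen to the terminal diazo nitrogen and closes the ring. No bond between two ring atoms is lost. In a Kekulé drawing of the triazole, N3-C7 drops to a single bond and C7-C1 rises to a double bond. The carbon-nitrogen bond of the diazo group, double in the reactant, is single in that drawing. The formal charges on N4 and N6 are gone on the product side. The two reaction energies told here are taken between the reactant and the product, each at its lowest located minimum, as the product side's energy less the reactant side's; throughout this class one molecule becomes another; the level is B3LYP-D3(BJ)/def2-SVP in the gas phase, for geometries and harmonic frequencies too; each species counts as an ideal gas at 1 atm, 298.15 K; what is called the entropy term is minus the temperature times the change of entropy: plus where entropy is lost, minus where it is gained. For this step the calculation gives a reaction energy of -23.4 kcal/mol in electronic energy and of -20.3 kcal/mol in free energy: its correction is +3.1 kcal/mol. As many molecules come out as went in, so free motion is neither won nor lost to speak of: the entropy term alone comes to +1.6 kcal/mol; what is left of the correction, +1.5 kcal/mol, is zero-point energy and thermal enthalpy. Over all 17,607 computed steps in which one molecule becomes another, whatever their class, none larger than 26 non-hydrogen atoms, the middle one of the corrections is +0.1 kcal/mol; four in five stay between -1.6 kcal/mol and +3.1 kcal/mol; without a class to go by, the rule by the count of molecules gives the estimate: the electronic reaction energy itself, with a margin of 3.0 kcal/mol. Counting this class alone, 92 steps give a median correction of +3.1 kcal/mol, four in five between +2.3 kcal/mol and +3.7 kcal/mol; the step told here stands inside that range. The reaction energy in free energy of a further step of this class is estimated as its electronic reaction energy plus 3.1 kcal/mol, the margin being 0.8 kcal/mol (how far that range reaches from its median: at least four in five of the counted steps stay within that margin); such a margin covers the correction alone and says nothing of how accurate either reaction energy is. On this step the rule by the count of molecules adds nothing: -23.4 kcal/mol against -20.3 kcal/mol computed, 3.1 kcal/mol apart, outside the count's margin of 3.0 kcal/mol. With the class's median, -23.4 kcal/mol plus 3.1 kcal/mol, the estimate for this step, -20.3 kcal/mol, meets the computed value to the tenth; here the class's rule comes nearer.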